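`C[CH2:6][O:8][NH:3]C#N`

As drawn, an ethyl group stands on O8 through its methylene carbon C6, and a cyano group and one hydrogen stand on N3: `C[CH2:6][O:8][NH:3]C#N>>C[CH2:6][N@H+:3](C#N)[O-:8]`. A class here gathers steps in which the same bonds change; in this step a carbon-nitrogen bond forms and a carbon-oxygen bond breaks; its fellow members are steps that start from one molecule, from two public data sets, recomputed here. For the class it counts which bonds change and which of them share an atom, nothing else in the molecule; no member has more than 10 non-hydrogen atoms. The reactant is an open chain. Reading along it from the left, there is a methyl carbon, then the methylene carbon C6, then O8, then N3, and then the cyano carbon with its triple bond to the terminal nitrogen. C6 bears the methyl group and two hydrogens, and its fourth bond goes to O8. O8 is neutral and has two single bonds, one to C6 and one to N3. N3 is also neutral, with three single bonds: to O8, to its hydrogen and to the cyano carbon. The three reacting atoms are therefore C6, O8 and N3, and in the reactant C6 and N3 are linked through O8 alone. Two bonds change in this step: C6-O8 breaks and C6-N3 forms. In the product the ethyl group stands on N3 through C6, and N3 now bears a formal positive charge, while O8 now bears a formal negative charge and is bonded to N3 alone. B3LYP-D3(BJ)/def2-SVP, gas phase, for energies, geometries and harmonic frequencies alike; in this class one molecule passes through the saddle point, and both barriers count from the minimum at the reactant end of the path. The energy that vibrations keep at absolute zero, the zero-point energy, differs between starting point and saddle point: that difference is added to the electronic barrier. A correction of -2.2 kcal/mol leads from this step's barrier of 80.2 kcal/mol in electronic energy to 78.0 kcal/mol with zero-point energy. 111 steps of the class are counted: their median correction is -1.9 kcal/mol, and four of five run from -2.2 kcal/mol to -1.4 kcal/mol; this step's correction lies at the lower end of that range. An estimate for a further step of the class: its electronic barrier with 1.9 kcal/mol taken off, give or take 0.5 kcal/mol; at least four counted steps in five bear that out. Applied here the rule yields 78.3 kcal/mol, the calculation 78.0 kcal/mol; that leaves 0.3 kcal/mol, which is inside the margin.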